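Question: for the hydrogen shift `c1cc[cH:3][n:6]c1>>C1=C[CH-][NH:6][C+:3]=C1`, how does the calculated barrier respond when the level of theory is changed?

Answer. The reactant `c1cc[n:6][cH:3]c1` is a six-membered ring of five carbon atoms and one nitrogen atom. C3 is a ring carbon that carries the hydrogen H3, and it is bonded directly to the ring nitrogen N6, which bears no hydrogen in the reactant as drawn. In the product `[C+:3]1=CC=C[CH-][NH:6]1` the nitrogen carries H3, C3 is drawn with a positive formal charge and without hydrogen, and the carbon on the other side of N6 is drawn with a negative formal charge. Two bonds change: C3-H3 breaks and N6-H3 forms. H3 passes between two neighbouring atoms, so at the saddle point the reacting atoms C3, H3 and N6 form a ring of three atoms. The saddle point and the minima on both sides of it were optimised at B3LYP-D3(BJ)/def2-SVP in the gas phase; each other level is a single point on those geometries.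

What is open? How high is the climb to this three-membered arrangement? By how much does the number move on going to each of the two other levels?

On the convention, energies are given in electronic energy at B3LYP-D3(BJ)/def2-SVP in the gas phase, unless something else is named, and a barrier is counted from the minimum at the reactant end of the path.

The shifts are taken one level after the other. For the first of the two, set against B3LYP-D3(BJ)/def2-SVP, M06-2X/def2-TZVP//B3LYP-D3(BJ)/def2-SVP moves the barrier, counted from the minimum at the reactant end of the path, by 0.3 kcal/mol, which counts as about the same, both in electronic energy in the gas phase. For the second, set against B3LYP-D3(BJ)/def2-SVP, ωB97M-V/def2-TZVP//B3LYP-D3(BJ)/def2-SVP moves the barrier, counted from the minimum at the reactant end of the path, by 0.1 kcal/mol, which counts as about the same, both in electronic energy in the gas phase.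

Now the barriers themselves, in the same order of levels. The calculation gives an 87.7 kcal/mol barrier in electronic energy above the minimum at the reactant end of the path at B3LYP-D3(BJ)/def2-SVP in the gas phase. Next it gives an 88.0 kcal/mol barrier in electronic energy above the minimum at the reactant end of the path at M06-2X/def2-TZVP//B3LYP-D3(BJ)/def2-SVP in the gas phase. Then it gives an 87.8 kcal/mol barrier in electronic energy above the minimum at the reactant end of the path at ωB97M-V/def2-TZVP//B3LYP-D3(BJ)/def2-SVP in the gas phase.

What does the product end of the path cost? The calculation gives a reaction energy of 44.5 kcal/mol in electronic energy between the minima at the two ends of the path at B3LYP-D3(BJ)/def2-SVP in the gas phase. Next comes a reaction energy of 43.9 kcal/mol in electronic energy between the minima at the two ends of the path at M06-2X/def2-TZVP//B3LYP-D3(BJ)/def2-SVP in the gas phase. The third value is a reaction energy of 42.9 kcal/mol in electronic energy between the minima at the two ends of the path at ωB97M-V/def2-TZVP//B3LYP-D3(BJ)/def2-SVP in the gas phase.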